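`O=[C:1]=[C:4](F)F.COC(=O)[C:8]#[C:5]C(C)(C)C`

Which bonds have to be made and which broken when this ketene meets this alkyne?

Two bonds have to be made, C4-C5 and C1-C8, in the reaction `O=[C:1]=[C:4](F)F.COC(=O)[C:8]#[C:5]C(C)(C)C>>COC(=O)[C:8]1=[C:5](C(C)(C)C)[C:4](F)(F)[C:1]1=O`. The step drawn here, read from left to right, is a [2+2] cycloaddition of a ketene with an alkyne to a cyclobutenone.

Two molecules stand on the left. The ketene `O=[C:1]=[C:4](F)F` has its carbon C1 double-bonded to the oxygen and also double-bonded to C4, and C4 carries two fluorine atoms. The alkyne `COC(=O)[C:8]#[C:5]C(C)(C)C` has a carbon-carbon triple bond between C8 and C5. C8 carries a methyl ester group, attached through the ester's carbonyl carbon, which also bears a doubly bonded oxygen and a methoxy oxygen. C5 carries a tert-butyl group, joined through a carbon that bears three methyl groups. Neither alkyne carbon bears a hydrogen.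

One molecule stands on the right, `COC(=O)[C:8]1=[C:5](C(C)(C)C)[C:4](F)(F)[C:1]1=O`, and it holds a four-membered ring of carbon atoms. The new bond C4-C5 joins the fluorine-bearing carbon of the ketene to the tert-butyl-bearing carbon of the alkyne. The new bond C1-C8 joins the ketene's carbonyl carbon to the ester-bearing carbon of the alkyne.

No bond breaks here, and no atom leaves its partner. C4-C1 drops to a single bond. C8-C5 is a triple bond in the alkyne and a double bond in the ring. C1 is the ring's ketone carbon.

Each reaction energy is taken between the separate, relaxed molecules of the two sides; the comparison is of electronic energies in the gas phase; both levels are run on one set of geometries, from B3LYP-D3(BJ)/def2-SVP. This step's reaction energy is -76.9 kcal/mol at B3LYP-D3(BJ)/def2-SVP and -75.3 kcal/mol at ωB97M-V/def2-TZVP; that is a shift of +1.6 kcal/mol. Over 108 counted steps of this class, the shift has its median at +2.4 kcal/mol; +0.3 kcal/mol to +3.7 kcal/mol holds eight of ten; among those counted, this step lies inside that span. On a further step of the class, add 2.4 kcal/mol to the value at B3LYP-D3(BJ)/def2-SVP, and the result estimates that step's reaction energy at ωB97M-V/def2-TZVP, give or take 2.1 kcal/mol (how far that span reaches from its median); it is the shift's spread that the margin measures: how near either level comes to the true value is another matter; in this class the margin exceeds half of the median shift (2.1 kcal/mol against 2.4 kcal/mol): eight of ten counted steps shift the same way, by anything from +0.3 kcal/mol to +3.7 kcal/mol, so the rule gives the direction rather than the size. This step by the rule: -76.9 kcal/mol plus 2.4 kcal/mol comes to -74.5 kcal/mol; the value computed at ωB97M-V/def2-TZVP is -75.3 kcal/mol; the two values lie 0.8 kcal/mol apart, inside the margin; without the median shift the two values lie 1.6 kcal/mol apart.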